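Which bonds, named by their atom labels, have to be made and broken in `CO[B:1](OC)[CH2:6][C:4](c1cc(F)cc(F)c1)=[O:3]>>CO[B:1](OC)[O:3][C:4](c1cc(F)cc(F)c1)=[CH2:6]`?

As drawn, from left to right, this step is a 1,3-shift of boron from carbon to oxygen in an alpha-boryl ketone.

The new bond on the product side is B1-O3, which joins boron to the carbonyl oxygen of the reactant. The bond that is gone is B1-C6, which joined boron to a methylene carbon. In the drawing, C4-O3 drops to a single bond and C6-C4 rises to a double bond.

What is the molecule on the left? It is a ketone with its carbonyl group at C4 and O3. C4 is bonded to C6 and to an aryl ring. This ring is a phenyl ring with one fluorine at each of its two meta positions.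

What sits at the boron of this ketone? B1 has three neighbours: C6 and the oxygens of two methoxy groups. C6 carries two hydrogens and stands between B1 and C4.

What is the molecule on the right? It is a borate ester of an enol. B1 now has three oxygen neighbours: O3 and the oxygens of the two methoxy groups.

What sits at the carbon atoms of the new double bond? C4 is bonded to O3 and to the aryl ring. C6 is the methylene end of the alkene, with two hydrogens and C4 as its neighbours.

Each reaction energy is taken between the reactant and the product, each at its lowest located minimum; the geometries come from B3LYP-D3(BJ)/def2-SVP and stay the same at both levels; the energies are electronic, in the gas phase. From M06-2X/def2-TZVP to ωB97M-V/def2-TZVP this step's reaction energy goes from -13.7 kcal/mol to -10.4 kcal/mol: a shift of +3.3 kcal/mol. Over 68 counted steps of this class, the median shift is +2.8 kcal/mol and eight of ten fall between +2.5 kcal/mol and +3.6 kcal/mol; this step is among those counted and lies inside that span. On a further step of the class, add 2.8 kcal/mol to its reaction energy at M06-2X/def2-TZVP to estimate the one at ωB97M-V/def2-TZVP, usually to within 0.8 kcal/mol (how far that span reaches from its median); the margin is on the shift between the two levels alone, not on how accurate either level is. Worked on this step, -13.7 kcal/mol plus 2.8 kcal/mol makes -10.9 kcal/mol, where ωB97M-V/def2-TZVP gives -10.4 kcal/mol; the two values lie 0.5 kcal/mol apart, inside the margin.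

How often such an estimate holds was counted on some computed cases of the class; for further cases it may hold less often.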